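`C=C/[CH:6]=[N+:1](/C)[O-:9].N#C[C:5](C#N)=[CH2:8]`

Five atoms form the ring in which everything changes here: C6, N1 and O9 from one molecule, C5 and C8 from the other. A sceptic begins with what the drawings guarantee and keeps the rest open.

The partner carrying three of these atoms is `C=C/[CH:6]=[N+:1](/C)[O-:9]`. Its C6 is double-bonded to N1, N1 bears a methyl group and a positive formal charge, and O9 bears the negative one; a vinyl group hangs on C6. The other partner is `N#C[C:5](C#N)=[CH2:8]`, an alkene whose C5 carries two cyano groups and whose C8 is a plain methylene end. The product is `C=C[C@H:6]1[N:1](C)[O:9][C:5](C#N)(C#N)[CH2:8]1`, a saturated ring of five members holding nitrogen and oxygen side by side. Reading the drawings against each other, C6-C8 forms and O9-C5 forms. C6-N1 drops to a single bond, and C8-C5 drops to a single bond. The formal charges on N1 and O9 are gone in the product.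

That is all the structures say. What has to be known beyond it? Do the two new bonds close side by side, or one after the other? Where on the path does the energy reach its top? How high is that top?

None of this can be asked until the yardsticks are fixed. For the bonds, by bond order is meant the Wiberg bond order in the IAO basis. For the energies, barriers are counted from the complex of the two partners; unless something else is named they are given in electronic energy, in the gas phase, at B3LYP-D3(BJ)/def2-SVP.

Now walk the path from the reactant end. The thing to watch is the pair of gaps across which the partners meet, one between two carbons, one between oxygen and carbon. On the way up, at 23% of the stretch of the path in which the bonds change the electronic energy at B3LYP-D3(BJ)/def2-SVP in the gas phase is 9.3 kcal/mol above the complex of the two partners, with C6-C8 at 2.25 Å (bond order 0.25), O9-C5 at 2.42 Å (0.12).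

Two gaps and two bond orders at a single place give a snapshot, and a sceptic wants the sequence over the whole stretch. As the computed bond orders show, along the path O9-C5 lags behind C6-C8.

Where, then, is the summit? In the calculation, the transition state lies at 40% of the stretch of the path in which the bonds change. How do the two new bonds stand against each other at that place? There, at the transition state, O9-C5 is less advanced than C6-C8.

Next look beyond the summit, at the oxygen end of the ring, and ask what remains to be closed on the product side. On the far slope, at 73% of the stretch of the path in which the bonds change the electronic energy at B3LYP-D3(BJ)/def2-SVP in the gas phase is 6.9 kcal/mol above the complex of the two partners, with C6-C8 at 1.62 Å (bond order 0.87), O9-C5 at 1.97 Å (0.49).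

The last question is the height of the summit itself, and how it depends on the method that supplies the energy. The path followed above has a barrier in electronic energy above the complex of the two partners at B3LYP-D3(BJ)/def2-SVP in the gas phase that comes to 12.9 kcal/mol. A second energy evaluation on the same geometries yields a barrier in electronic energy above the complex of the two partners at ωB97M-V/def2-TZVP//B3LYP-D3(BJ)/def2-SVP in the gas phase that comes to 15.5 kcal/mol.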